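Look at the two molecules before anything else. The diene `C[C:4]1=[CH:8][CH:7]=[CH:1]C1` is a ring of five carbons, and its terminus C4 carries a methyl group, while the other terminus C1 carries only hydrogen. In the partner `[CH2:5]=[CH:6]C(=O)C(F)(F)F`, C6 sits next to a carbonyl group that bears a trifluoromethyl group, and C5 is a plain methylene end. Which bonds must change? C4-C6 forms and C1-C5 forms, C4-C8, C7-C1 and C5-C6 drop to single bonds, C8-C7 rises to a double bond, and a bicyclic product `C[C@@]12C=C[C@@H](C[C@H]1C(=O)C(F)(F)F)C2` results. The reacting atoms make a ring of six atoms at the transition state, which is endo, with the enone s-cis.

What would you say without a computer? The forecaster reasoned that a cyclic diene of this kind should be very reactive toward an alkene carrying so strong a withdrawing group. It thought that joining the methyl-bearing C4 to C6 should cost something extra, so that the barrier would stay low yet sit somewhat above the easiest case. For the reaction energy, the forecaster argued that trading two pi bonds for two sigma bonds should release a great deal of energy, and it expected the new quaternary carbon to take back only a small part.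

Now the numbers need a convention: unless something else is named, an energy here is an electronic energy at ωB97M-V/def2-TZVP on geometries from B3LYP-D3(BJ)/def2-SVP in the gas phase, and a barrier is counted from the separated molecules. For this saddle point the calculation gives a barrier in electronic energy above the separated molecules at ωB97M-V/def2-TZVP//B3LYP-D3(BJ)/def2-SVP in the gas phase that comes to 5.3 kcal/mol. On the height of the climb, the blind forecast of 13.0 kcal/mol for the barrier in electronic energy above the separated molecules at ωB97M-V/def2-TZVP//B3LYP-D3(BJ)/def2-SVP in the gas phase came out 7.7 kcal/mol too high. The product side closes with a reaction energy in electronic energy between the separate, relaxed molecules of the two sides at ωB97M-V/def2-TZVP//B3LYP-D3(BJ)/def2-SVP in the gas phase that comes to -29.9 kcal/mol. The blind forecast of -31.0 kcal/mol for the reaction energy in electronic energy between the separate, relaxed molecules of the two sides at ωB97M-V/def2-TZVP//B3LYP-D3(BJ)/def2-SVP in the gas phase came out 1.1 kcal/mol too low, which counts as a hit.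

Is that the only way to quote the barrier? You can change the kind of energy. Zero-point energy is the vibrational energy that a molecule keeps even in its lowest vibrational state. With that term included you find a barrier in electronic energy with zero-point energy above the separated molecules at ωB97M-V/def2-TZVP//B3LYP-D3(BJ)/def2-SVP in the gas phase that comes to 7.4 kcal/mol. In enthalpy the same saddle point has a barrier in enthalpy above the separated molecules at ωB97M-V/def2-TZVP//B3LYP-D3(BJ)/def2-SVP in the gas phase that comes to 6.5 kcal/mol. Next comes a barrier in free energy (harmonic, 1 atm) above the separated molecules at ωB97M-V/def2-TZVP//B3LYP-D3(BJ)/def2-SVP in the gas phase that comes to 21.5 kcal/mol. Treat the low modes differently and you get a barrier in free energy (low modes after Grimme, 1 atm) above the separated molecules at ωB97M-V/def2-TZVP//B3LYP-D3(BJ)/def2-SVP in the gas phase that comes to 21.7 kcal/mol. Change the standard state as well, and the result is a barrier in free energy (low modes after Grimme, 1 M) above the separated molecules at ωB97M-V/def2-TZVP//B3LYP-D3(BJ)/def2-SVP in the gas phase that comes to 19.8 kcal/mol.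

And from where do you count? The two partners form a complex on their way in, and from there the calculation finds a barrier in electronic energy above the complex of the two partners at ωB97M-V/def2-TZVP//B3LYP-D3(BJ)/def2-SVP in the gas phase that comes to 10.9 kcal/mol.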